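`C1[N:7]=[N:9]1.C[OH:4]>>C[O:4][N:9]1C[NH:7]1` is the first reaction, and `[O:12]=[CH2:3].C[CH2:6][O:5]CN>>C[CH2:6][O:12][CH2:3][O:5]CN` is the second. I read them the way I read any scheme on a colleague's whiteboard: find what goes in, find what comes out, then mark which bonds have to change to get from one side to the other.

Start with the first reaction. One partner is `C1[N:7]=[N:9]1`, a three-membered ring made of one carbon and two nitrogens, with a double bond between the nitrogens N7 and N9. The ring carbon carries its hydrogens and nothing else. The other partner is methanol, `C[OH:4]`: a methyl group on the oxygen O4, and on that same oxygen the hydrogen H4. Now look at the product, `C[O:4][N:9]1C[NH:7]1`. The three-membered ring is still there, with the same three atoms in it. N7 now carries the former H4, and N9 now carries the methoxy group through O4. Walking the atoms through gives four changes. N7-H4 forms. N9-O4 forms. O4-H4 breaks. N7-N9 drops to a single bond. In a chemist's shorthand, the oxygen-hydrogen bond of the alcohol has been added across the nitrogen-nitrogen double bond, with hydrogen on one nitrogen and oxygen on the other. The ring carbon keeps the same bonds on both sides. All of these changes belong to the same step. In the calculation, the saddle point of that step has N7, N9, O4 and H4 joined in a ring of four atoms. H4 is one of those ring atoms, and it changes partner: O4 in the alcohol, N7 in the product.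

All barriers here stand at ωB97M-V/def2-TZVP on geometries from B3LYP-D3(BJ)/def2-SVP in the gas phase; each barrier is counted from the separated molecules. Temperature 298.15 K; zero-point and thermal terms from a frequency calculation at B3LYP-D3(BJ)/def2-SVP. The first reaction's barrier in kcal/mol: electronic energy 62.9; with zero-point energy 61.7; enthalpy 60.9; free energy (harmonic, 1 atm) 71.8; free energy (low modes after Grimme, 1 M) 70.3.

Turn to the second reaction. One partner is formaldehyde, `[O:12]=[CH2:3]`, with a double bond between C3 and O12. The other, `C[CH2:6][O:5]CN`, is an ether: an ethyl group, attached through its methylene carbon C6, stands on the oxygen O5, and on the other side of O5 sits a methylene group bearing an amino group. The product, `C[CH2:6][O:12][CH2:3][O:5]CN`, is one open chain: the ethyl group, then O12, then C3, then O5, then the methylene group with its amino group. The ethyl group has moved from O5 to O12, and C3 now stands between two oxygens. Here too the atoms give four changes. C3-O5 forms. C6-O12 forms. C6-O5 breaks. C3-O12 drops to a single bond. In the same shorthand, the carbon-oxygen double bond of formaldehyde has been added across C6-O5, with C3 going to O5 and O12 going to C6. The amino group and the methylene group beside it look the same on both sides. The optimised saddle point of this step has C3, O12, C6 and O5 joined in a ring of four atoms. The hydrogens of the drawing all sit outside that ring, on the carbons and on the amino nitrogen.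

The second reaction's barrier in kcal/mol: electronic energy 60.9; with zero-point energy 62.0; enthalpy 61.2; free energy (harmonic, 1 atm) 72.4; free energy (low modes after Grimme, 1 M) 71.0. At 298.15 K a move of the standard state from 1 atm to 1 M takes 1.9 kcal/mol (RT ln 24.46) off both free-energy barriers: two molecules become one saddle point in each reaction. What is left of the last step once the standard state is set aside, about +0.4 in the first reaction and about +0.4 kcal/mol in the second, is the low modes' treatment after Grimme.

Lay the two drawings next to each other. In each, a double bond ends up single, and each end of that double bond picks up a new partner. In each, the other partner has a bond that breaks, and its two former ends land on the two ends of the old double bond. The atoms doing all of this differ: nitrogen, nitrogen, oxygen and hydrogen in the first reaction; carbon, oxygen, carbon and oxygen in the second. The first product keeps a three-membered ring, and the second product is an open chain. The ring and methanol hold their hydrogens on the ring carbon, on the methyl group and on O4. In the second reaction the hydrogens sit on C3, on the ethyl group, on the methylene group beside the amino group and on the amino nitrogen.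

Now the pairing: in the first reaction a hydrogen is among the atoms whose bonds form or break, in the second reaction none is; both start from two molecules and end as one; the two are paired because their electronic barriers lie within 5.0 kcal/mol, their heavy atoms within three, they share no molecule and are not of one class. The first reaction's barrier is the higher by 2.0 kcal/mol in electronic energy; in free energy (low modes after Grimme, 1 M) no more than 1.0 kcal/mol lies between the two. Step by step, the first reaction's barrier less the second's changes by -2.3 with zero-point energy, by 0.0 on the way to enthalpy, by -0.3 on the way to free energy and by -0.1 kcal/mol in the last step: together -2.7 kcal/mol, from +2.0 kcal/mol in electronic energy to -0.7 kcal/mol in free energy (low modes after Grimme, 1 M); a plus raises the first reaction's barrier against the second's. The largest of the four parts is that of zero-point energy; in 57 of every 100 pairs of this kind (a hydrogen at the changing bonds in one reaction alone; both from two molecules to one) chosen as this one is, computed alike, in which one step leads at all, the same step leads. Zero-point energy shifts the first reaction's barrier by -1.2 and the second reaction's by +1.1 kcal/mol; the lower of the two steps is the first reaction's.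

O4-H4 sits in methanol, between the oxygen that bears the methyl group and the hydrogen H4, and it breaks. The drawings show six bonds to hydrogen at the start of the first reaction and eleven at the start of the second. Above 2,500 cm-1 the first reaction has six modes in the two separate molecules and five at the saddle point, the second eleven and eleven; in both the first count equals the number of bonds to hydrogen atoms; the first reaction has one such mode fewer at its saddle point and one bond to hydrogen that breaks, O4-H4; the second reaction has none fewer and none that breaks. Of the two zero-point steps the modes above 2,500 cm-1 give -5.8 in the first reaction and +0.4 kcal/mol in the second, the lower in the first reaction; all other modes together give +4.6 in the first and +0.7 kcal/mol in the second. The zero-point step is the lower where a hydrogen is among the atoms whose bonds form or break, as in 67 of 100 pairs of this kind; here every pair of the kind is counted, whichever step leads, and only the two zero-point steps are compared. The modes above 2,500 cm-1 are the stretches of the bonds to hydrogen; in the first reaction the hydrogen whose bond breaks has no such stretch at the saddle point, and that stretch's zero-point energy comes off the barrier; the modes above 2,500 cm-1 put 6.2 kcal/mol between the two zero-point steps, and all other modes together close 3.9 kcal/mol of that gap again.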